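Note to self: one saddle point, several barriers. The step as drawn: `COC(=O)[C:4]#[N+:8][S-:5].c1coc([C:7]#[N:1])n1>>COC(=O)[c:4]1[n:8][s:5][c:7](-c2ncco2)[n:1]1`. On the left, C4 carries the ester group and is triple-bonded to N8, which in turn carries S5. N8 has the formal plus charge and S5 the formal minus. In the partner, C7 carries the oxazole ring and is triple-bonded to N1. Reading across to the product, C4-N1 forms and S5-C7 forms, and these are the two new bonds that close the new ring.

As drawn, from left to right, this step is a 1,3-dipolar cycloaddition of a nitrile sulfide to a cyano group.

How high is the barrier of this step? What number does it take in each kind of energy, and from which zero is it counted? Those are the questions to keep apart.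

Convention for these notes: the level is ωB97M-V/def2-TZVP//B3LYP-D3(BJ)/def2-SVP in the gas phase, the energies are given in electronic energy and a barrier is counted from the separated molecules, unless something else is named. The reference value for the step is a barrier of 6.0 kcal/mol in electronic energy above the separated molecules at ωB97M-V/def2-TZVP//B3LYP-D3(BJ)/def2-SVP in the gas phase.

Now walk through the kinds of energy. The next stop is a barrier of 6.5 kcal/mol in electronic energy with zero-point energy above the separated molecules at ωB97M-V/def2-TZVP//B3LYP-D3(BJ)/def2-SVP in the gas phase. After that comes a barrier of 6.3 kcal/mol in enthalpy above the separated molecules at ωB97M-V/def2-TZVP//B3LYP-D3(BJ)/def2-SVP in the gas phase. The harmonic vibrational treatment then brings a barrier of 18.4 kcal/mol in free energy (harmonic, 1 atm) above the separated molecules at ωB97M-V/def2-TZVP//B3LYP-D3(BJ)/def2-SVP in the gas phase.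

The treatment after Grimme gives each vibration an entropy between that of a harmonic oscillator and that of a free rotor, closer to the rotor the softer the vibration, while zero-point energy and enthalpy stay harmonic. With that treatment the calculation arrives at a barrier of 19.7 kcal/mol in free energy (low modes after Grimme, 1 atm) above the separated molecules at ωB97M-V/def2-TZVP//B3LYP-D3(BJ)/def2-SVP in the gas phase.

Next, the standard state. The harmonic treatment gives a barrier of 16.5 kcal/mol in free energy (harmonic, 1 M) above the separated molecules at ωB97M-V/def2-TZVP//B3LYP-D3(BJ)/def2-SVP in the gas phase. The treatment after Grimme gives a barrier of 17.8 kcal/mol in free energy (low modes after Grimme, 1 M) above the separated molecules at ωB97M-V/def2-TZVP//B3LYP-D3(BJ)/def2-SVP in the gas phase.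

From where is the barrier counted? Everything so far starts from the separated molecules. The two partners also form a complex at the reactant end of the path, and that minimum is a zero of its own. Counted from there, the step has a barrier of 12.4 kcal/mol in electronic energy above the complex of the two partners at ωB97M-V/def2-TZVP//B3LYP-D3(BJ)/def2-SVP in the gas phase. The same zero gives a barrier of 13.5 kcal/mol in free energy (low modes after Grimme, 1 M) above the complex of the two partners at ωB97M-V/def2-TZVP//B3LYP-D3(BJ)/def2-SVP in the gas phase.

How far apart do the two zeros lie? Counted from the complex of the two partners the barrier in electronic energy at B3LYP-D3(BJ)/def2-SVP in the gas phase is 7.8 kcal/mol higher than counted from the separated molecules. The depth of the complex is no sharp number here: in a double-zeta basis close partners borrow each other's basis functions, and that lowers both the complex and the transition state by a few kcal/mol against the separated molecules.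

Where does the step lead? The step has a reaction energy of -59.4 kcal/mol in electronic energy between the minima at the two ends of the path at ωB97M-V/def2-TZVP//B3LYP-D3(BJ)/def2-SVP in the gas phase. The geometry level shows a reaction energy of -50.1 kcal/mol in electronic energy between the minima at the two ends of the path at B3LYP-D3(BJ)/def2-SVP in the gas phase.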